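Let us read the chloro member as drawn, `C[C@@:6]1([CH:8]=O)[CH:4]=[CH:5][CH:3]=[C:7]1Cl`. You see a five-membered carbon ring. C6 carries a methyl group and the formyl group, whose carbon is C8. The ring neighbours of C6 are C4, which bears a hydrogen, and C7, which bears the chlorine.

What happens to this molecule? The step is drawn as `C[C@@:6]1([CH:8]=O)[CH:4]=[CH:5][CH:3]=[C:7]1Cl>>C[C:6]1=[C:7](Cl)[CH:3]=[CH:5][C@H:4]1[CH:8]=O`. C8-C4 forms and C8-C6 breaks. Around the ring, C6-C7 and C5-C3 each rise to a double bond, while C4-C5 and C3-C7 each drop to a single bond.

Now the one change. In the second member, `C[C@@:6]1([CH:8]=O)[CH:4]=[CH:5][CH:3]=[C:7]1c1ccco1`, a 2-furyl group replaces the chlorine on C7. So the changed group sits next to C6, the atom that gives up C8.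

What would you predict from the structures alone? The forecaster pictured the formyl group pulling electron density out of the ring on its way around. It reasoned that a group feeding density into the ring should help that transition state. The forecaster judged the 2-furyl group a good pi donor. The forecaster thought the chloro group would withdraw by induction and give little help. The forecaster concluded that the 2-furyl member would have the lower barrier and guessed the size of the gap as well.

The setting, unless another is named: electronic energy, ωB97M-V/def2-TZVP//B3LYP-D3(BJ)/def2-SVP, the gas phase, with a barrier measured from the reactant at its lowest located minimum. The blind forecast that the 2-furyl member would have the lower barrier does not hold: the barrier in electronic energy above the reactant at its lowest located minimum at ωB97M-V/def2-TZVP//B3LYP-D3(BJ)/def2-SVP in the gas phase for the chloro member, 14.9 kcal/mol, is lower than that for the 2-furyl member, 17.0 kcal/mol. Now the gap. The blind forecast of 2.0 kcal/mol for the gap by which the 2-furyl member would lie below the other, both barriers taken in electronic energy above the reactant at its lowest located minimum at ωB97M-V/def2-TZVP//B3LYP-D3(BJ)/def2-SVP in the gas phase, came out 4.1 kcal/mol too large.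

Going from one member to the other, the barrier in electronic energy above the reactant at its lowest located minimum at ωB97M-V/def2-TZVP//B3LYP-D3(BJ)/def2-SVP in the gas phase of the 2-furyl member lies 2.1 kcal/mol above that of the chloro member.

What do the two transition states look like? Charges are IAO charges and bond orders are Wiberg bond orders in the IAO basis, at B3LYP-D3(BJ)/def2-SVP. You should start at C6, the atom beside the changed group, and ask about C8-C6, with C8-C4 set next to it. C8-C6 and C8-C4 are about equally far along at the transition state of the chloro member, and C8-C6 and C8-C4 are about equally far along at the transition state of the 2-furyl member.

Where on the path do the saddle points sit? The transition state is central in both members.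

And what of the charges on the reacting atoms, and the evenness of the bond changes? The two members are about the same in the mean share of their change in bond order that the two forming and breaking bonds have made, the charge on C8, the charge on C6, the charge on C4 and the synchronicity, all at the transition state.

Where does the step end? The reaction energy in electronic energy between the reactant and the product, each at its lowest located minimum at ωB97M-V/def2-TZVP//B3LYP-D3(BJ)/def2-SVP in the gas phase for the 2-furyl member, 0.7 kcal/mol, is higher than that for the chloro member, -1.6 kcal/mol.

Here is a second pair of barriers for you to set beside the first. The barrier in electronic energy above the reactant at its lowest located minimum at B3LYP-D3(BJ)/def2-SVP in the gas phase for the chloro member, 14.0 kcal/mol, is lower than that for the 2-furyl member, 15.9 kcal/mol.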